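`S1(c2c(C(O)=[C:4]([C:5](=[O:6])[NH:3][c:2]3cc(cc[cH:7]3)Cl)C1)cccc2)(=O)=O`

I start with C5-N3, the bond that turns. It joins the amide carbonyl carbon to the nitrogen that carries the chlorophenyl ring: `S1(c2c(C(O)=[C:4]([C:5](=[O:6])[NH:3][c:2]3cc(cc[cH:7]3)Cl)C1)cccc2)(=O)=O`

The step is a turn about the bond from carbon to nitrogen of an N-aryl amide. I mark the two ends of the turn. In the starting form C2 stands on the side of O6, and in the final form H3 does. The source of both energies and geometries is a neural network potential named OrbMol v2.

The forecaster saw the drawing, the type of step and a note on the start, and no number. It reasoned that the amide partial double bond had to break on the way, which put the saddle near a perpendicular twist, with N3 pyramidal and its lone pair no longer feeding C5. It thought that the aryl ring competed for that lone pair and that the chlorine pulled a little further, and both lowered the barrier compared with an alkyl amide. It took the hydrogen bond from the enol hydroxyl to O6 to survive the whole turn and to raise the barrier slightly by polarising the carbonyl, while the enol carbon C4, a strong donor into C5, worked the other way. It added that the ring with the sulfone and the methylene group strained the planar start a little, that twisting relieved some of this, and that nothing around the gas-phase molecule stabilised the polar planar form. It settled on a moderate barrier, somewhat below that of a simple amide, with the carbon-nitrogen axis stretched almost to a single bond at the saddle.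

Now I turn to the computed path. The scale is gas-phase electronic energy, from the first minimum. I find an 11.0 kcal/mol barrier. The path began from one starting conformer. For the barrier the forecast came to 16.0 kcal/mol, 5.0 kcal/mol too high. End minus start comes to 0.9 kcal/mol, and the two count as level. OrbMol v2 was trained to match ωB97M-V in def2-TZVPD.

I walk through the geometry now. C5-N3 is 1.36 Å in the starting form, 1.44 Å at the top of the barrier and 1.37 Å in the final form. The guess of 1.44 Å for the axis at the saddle point met the computed value. At the top of the barrier the torsion O6-C5-N3-H3 comes to 75°; it is about 170° in the starting form and about 5° in the final form. The dihedral angle O6-C5-N3-C2 reads -55° at the top of the barrier, against about 0° in the starting form and about -150° in the final form. At the top of the barrier C2 and H3 straddle the carbonyl plane and lean toward O6. The total of the bond angles around N3 reads about 340° at the top of the barrier, against 359° in the starting form and 355° in the final form.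

I check the atoms around C5. C5-O6 goes from 1.24 Å in the starting form to 1.23 Å at the top of the barrier and to 1.24 Å in the final form. C5-C4 comes to 1.44 Å at the top of the barrier, against 1.47 Å in the starting form and 1.47 Å in the final form.

Then I look out along the nitrogen. The group joined through N3-C2 turns as well. The twist about N3-C2 (zero when flat) is about 20° in the starting form, about 50° at the top of the barrier and about 35° in the final form.

One last note on this turn. Just one of the two paths over the top was calculated.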